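`CC/[N+:6]([O-:8])=[CH:7]/c1ccccc1.CO[C:5]#[CH:1]`

The question: how high is the barrier on the way from the two reactants below to their ring product, and where on the path does the transition state lie?

Five atoms make up the ring in which the bonds change: C7, N6 and O8 from one reactant, C5 and C1 from the other. The step as drawn is `CC/[N+:6]([O-:8])=[CH:7]/c1ccccc1.CO[C:5]#[CH:1]>>CC[N:6]1[O:8][CH:1]=[C:5](OC)[C@@H:7]1c1ccccc1`. The step drawn here, read from left to right, is a 1,3-dipolar cycloaddition of a nitrone to an alkyne.

In the first reactant N6 carries the positive formal charge and O8 the negative one; N6 also bears an ethyl group, and a double bond joins it to C7, which bears a phenyl ring and a hydrogen. In the second reactant C5 bears the methoxy group, C1 bears a hydrogen, and a triple bond joins the two. C7 and O8 are the two ends of the three-atom unit, and C5 and C1 the two ends of the triple bond. Two bonds form, C7-C5 and O8-C1. C7-N6 drops to a single bond. C5-C1, a triple bond in the second reactant, is a double bond in the drawn product. That product is a five-membered ring with no formal charges.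

Unless something else is named, an energy here is an electronic energy at B3LYP-D3(BJ)/def2-SVP in the gas phase and a barrier is counted from the complex of the two partners. By bond order is meant the Wiberg bond order in the IAO basis. Three things stay open: where the transition state lies, how high it stands, and how far the bond changes have come there.

The atoms to look at are the pairs C7 and C5, O8 and C1. In the calculation, the point at 1% of the stretch of the path in which the bonds change has an electronic energy at B3LYP-D3(BJ)/def2-SVP in the gas phase of 10.3 kcal/mol above the complex of the two partners, with 2.61 Å for C7-C5 (bond order 0.05), 2.50 Å for O8-C1 (0.06).

Where does the transition state lie? The transition state is reached at 39% of the stretch of the path in which the bonds change.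

How high is the barrier? The calculation finds a barrier that comes to 19.3 kcal/mol above the complex of the two partners, in electronic energy at B3LYP-D3(BJ)/def2-SVP in the gas phase. The second level of theory gives a barrier that comes to 22.2 kcal/mol above the complex of the two partners, in electronic energy at ωB97M-V/def2-TZVP//B3LYP-D3(BJ)/def2-SVP in the gas phase.

How far have the bond changes come at the transition state? Judged by how far the bond changes have come at the transition state, 32% on average (under 40% early, over 60% late), the transition state is early; the per cent of the stretch says where it lies on the way, which is another measure. Along the path the bonds change in one stage.

Beyond the transition state, the bonds to look at are again C7-C5 and O8-C1: the point at 75% of the stretch of the path in which the bonds change has an electronic energy at B3LYP-D3(BJ)/def2-SVP in the gas phase of 4.5 kcal/mol below the complex of the two partners, with 1.70 Å for C7-C5 (bond order 0.82), 1.78 Å for O8-C1 (0.77).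

The point at 75% of that stretch is not the path's end: its energy stands 36.4 kcal/mol above the minimum at the product end of the path. The step has a reaction energy of -40.9 kcal/mol between the minima at the two ends of the path, in electronic energy at B3LYP-D3(BJ)/def2-SVP in the gas phase.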